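Take the structures as drawn, `Fc1cccc(-c2cn[c:8]([N:5]=[N+:9]=[N-:6])[n:4]c2)c1>>Fc1cccc(-c2cn[c:8]3[n:5][n:9][n:6][n:4]3c2)c1`: the azide group sits on C8, and the ring nitrogen N4 stands beside C8. The other neighbour of C8 in the six-membered ring is a second ring nitrogen, and the fluorophenyl group sits on the carbon opposite C8. As drawn, from left to right, this step is an azide-tetrazole ring closure. What has to happen? The terminal azide nitrogen N6 must reach N4, and the new bond N4-N6 forms. No bond breaks as drawn. The product as drawn carries a five-membered ring fused to the six-membered one.

What could be said before any calculation? The forecaster pictured the azide bending back in a single transition state until N6 reached the lone pair of N4. It reasoned that the barrier would pay for that bending and for the new nitrogen-nitrogen bond. The forecaster reasoned that the second ring nitrogen would draw density from N4 and make ring closing less favourable. It thought the fluorophenyl group would work the same way, if weakly from its remote place. The new ring was expected to bring stabilization, but the forecaster argued that the lost azide delocalization and the fused ring would cost something. The two forms should then lie close together, with the open azide very slightly favoured.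

A sceptic first asks how a barrier is to be counted: what follows is electronic energy at ωB97M-V/def2-TZVP on geometries from B3LYP-D3(BJ)/def2-SVP in the gas phase wherever nothing else is named, with each barrier counted from the reactant at its lowest located minimum. How high is the saddle point, then? The calculation finds a barrier in electronic energy above the reactant at its lowest located minimum at ωB97M-V/def2-TZVP//B3LYP-D3(BJ)/def2-SVP in the gas phase that comes to 24.2 kcal/mol. The blind forecast of 24.0 kcal/mol for the barrier in electronic energy above the reactant at its lowest located minimum at ωB97M-V/def2-TZVP//B3LYP-D3(BJ)/def2-SVP in the gas phase lies 0.2 kcal/mol under the calculated value and counts as a hit.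

Is a bare electronic energy the right quantity to quote? Vibration at rest is the first thing to test, and that correction brings a barrier in electronic energy with zero-point energy above the reactant at its lowest located minimum at ωB97M-V/def2-TZVP//B3LYP-D3(BJ)/def2-SVP in the gas phase that comes to 23.6 kcal/mol. What of thermal energy? Next comes a barrier in enthalpy above the reactant at its lowest located minimum at ωB97M-V/def2-TZVP//B3LYP-D3(BJ)/def2-SVP in the gas phase that comes to 23.0 kcal/mol.

Which quantity enters a rate constant? The free energy of activation is the gap in free energy between the transition state and the reactant. The harmonic treatment brings a barrier in free energy (harmonic, 1 atm) above the reactant at its lowest located minimum at ωB97M-V/def2-TZVP//B3LYP-D3(BJ)/def2-SVP in the gas phase that comes to 24.5 kcal/mol. Do the low modes matter? Their treatment brings a barrier in free energy (low modes after Grimme, 1 atm) above the reactant at its lowest located minimum at ωB97M-V/def2-TZVP//B3LYP-D3(BJ)/def2-SVP in the gas phase that comes to 24.3 kcal/mol. The standard state remains to be tested. The harmonic treatment then comes with a barrier in free energy (harmonic, 1 M) above the reactant at its lowest located minimum at ωB97M-V/def2-TZVP//B3LYP-D3(BJ)/def2-SVP in the gas phase that comes to 24.5 kcal/mol, and the low-mode treatment with a barrier in free energy (low modes after Grimme, 1 M) above the reactant at its lowest located minimum at ωB97M-V/def2-TZVP//B3LYP-D3(BJ)/def2-SVP in the gas phase that comes to 24.3 kcal/mol.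

Where does the step lead? The step has a reaction energy in electronic energy between the minima at the two ends of the path at ωB97M-V/def2-TZVP//B3LYP-D3(BJ)/def2-SVP in the gas phase that comes to 1.1 kcal/mol. The calculation also has a reaction energy in electronic energy between the minima at the two ends of the path at B3LYP-D3(BJ)/def2-SVP in the gas phase that comes to 6.5 kcal/mol. It further has a reaction energy in electronic energy between the separate, relaxed molecules of the two sides at ωB97M-V/def2-TZVP//B3LYP-D3(BJ)/def2-SVP in the gas phase that comes to 1.1 kcal/mol. The blind forecast of 1.0 kcal/mol for the reaction energy in electronic energy between the separate, relaxed molecules of the two sides at ωB97M-V/def2-TZVP//B3LYP-D3(BJ)/def2-SVP in the gas phase lies 0.1 kcal/mol under the calculated value and counts as a hit.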